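The groups at the reacting atoms stand in the labelled reaction `C[c:6]1[n:11][n:7][cH:3][n:8][n:10]1.C[Se][CH:9]=[CH2:5]>>C[Se][C@H:9]1[C@@:6]2(C)[N:11]=[N:7][C@H:3]([N:8]=[N:10]2)[CH2:5]1`. The step drawn here, read from left to right, is a Diels-Alder reaction of an azine with an alkene. On the azine, `C[c:6]1[n:11][n:7][cH:3][n:8][n:10]1`, the ring carbon C6 bears a methyl group and the ring carbon C3 bears a hydrogen atom. The ring holds six atoms, four nitrogen and two carbon. Each of the two carbons has two nitrogen neighbours: N10 and N11 flank C6, and N7 and N8 flank C3. The nitrogen atoms stand in adjacent pairs, N11 bonded to N7 and N10 bonded to N8, so C3 and C6 lie opposite each other in the ring. On the alkene, `[CH2:5]=[CH:9][Se]C`, the double bond joins C9 and C5. C9 carries a hydrogen atom and a methylselanyl group, whose selenium atom is bonded directly to C9 and bears a methyl group. C5 is a methylene end with two hydrogen atoms.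

Two bonds form, one at each end of the alkene. C6-C9 joins the ring carbon with the methyl group to the alkene carbon with the methylselanyl group, and C3-C5 joins the ring carbon with the hydrogen atom to the methylene end. C9-C5 drops to a single bond. In the azine ring, C6-N10, C6-N11, N8-C3 and N7-C3 each drop to a single bond, and N10-N8 and N11-N7 each rise to a double bond. The product, `C[Se][C@@H:9]1[CH2:5][C@H:3]2[N:8]=[N:10][C@:6]1(C)[N:11]=[N:7]2`, holds every atom of both reactants. It is bicyclic, with C3 and C6 as bridgeheads linked by three bridges of two atoms each: N11 and N7, N10 and N8, and C9 and C5. Any two of these bridges close a six-membered ring with C3 and C6. In the product C6 bears the methyl group, N10, N11 and C9, and C3 bears the hydrogen atom, N7, N8 and C5. C9 keeps its hydrogen atom and its methylselanyl group, and C5 keeps its two hydrogen atoms. The methyl group and the methylselanyl group thus sit on neighbouring carbons, C6 and C9.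

Energies are electronic, at B3LYP-D3(BJ)/def2-SVP in the gas phase, counted from the complex of the two partners; how far a bond has come means the share made of its change in Wiberg bond order between the path's two ends. The step has a barrier of 17.7 kcal/mol and a reaction energy of -13.4 kcal/mol. The saddle point in numbers: C6-C9 2.37 Å (bond order 0.26) and C3-C5 1.97 Å (bond order 0.48). On the mean the two forming bonds have come 39% of their way at the saddle point; the 210 steps of its class computed alike show a median of 42%, eight of ten between 39% and 44%: this step lies at the lower edge of that span, within a point of its end. Of these steps the half with a reaction energy of -7.0 kcal/mol or under has its saddle points at a median of 41%, the other half at 43%: in this class the bonds have come less far at the saddle points of the more downhill steps; this step is of the more downhill half. The 87 classes computed alike, cut in three by their median reaction energies: in the most downhill third (-107.9 kcal/mol to -31.5 kcal/mol) the classes' saddle points lie at a median of 27%, in the middle third at 39%, in the third at the uphill end (-9.5 kcal/mol to +39.7 kcal/mol) at 51%; this step's class, at -7.0 kcal/mol, is of the last third; for related steps textbooks know this direction, the more downhill the earlier the saddle point, as the Hammond postulate. A next step of this step's class has 3 points to allow for around the class's median: eight of ten or more of its steps keep within that; less far the more downhill that next step is. This step's reaction energy is better taken from ωB97M-V/def2-TZVP, which on the same geometries gives -18.8 kcal/mol. At ωB97M-V/def2-TZVP the median reaction energy for this step's class would be about -13 kcal/mol in place of -7.0 kcal/mol.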